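`O=[S:8](c1ccco1)c1ccco1.C[C:7](=[O:3])[O:4][OH:6]`

Which bonds change when the sulfoxide and the peracid of this step react, and what barrier does the step carry? S8 bears one oxo oxygen and two furan rings, five-membered rings each joined to sulfur through the carbon next to the ring oxygen. In the peracid, a methyl group sits on the carbonyl carbon C7, which bears the doubly bonded O3 and the singly bonded O4; O4 is joined to O6, and O6 bears H6. The whole reaction is `O=[S:8](c1ccco1)c1ccco1.C[C:7](=[O:3])[O:4][OH:6]>>O=[S:8](c1ccco1)(c1ccco1)=[O:6].C[C:7]([OH:3])=[O:4]`. The step drawn here, read from left to right, is an oxidation of a sulfoxide to a sulfone by a peracid. The barrier is computed for the neutral sulfoxide and the neutral peracid in the gas phase, so it gives no rate, and this step alone does not show how a sulfoxide compares with its sulfide. The oxygen that reacts at sulfur is O6, the end atom of the peroxide chain. The S8-O6 bond forms, and the O6-O4 bond breaks. The hydrogen H6 changes partner in the same step: the O6-H6 bond breaks and the H6-O3 bond forms. Between C7 and its two oxygens the drawn bond orders trade places: the C7-O3 bond drops to a single bond, and the O4-C7 bond rises to a double bond. New in the sulfone is the S8-O6 double bond, which gives S8 two oxo oxygens beside its furan rings; new in acetic acid are the hydroxyl group on C7, made of O3 and H6, and the carbonyl oxygen O4. Both barriers count from the separated molecules, at B3LYP-D3(BJ)/def2-SVP, with geometries and harmonic frequencies of that level, as ideal gases at 298.15 K and 1 atm each; in this class two molecules meet at the saddle point. To reach a free energy of activation the electronic barrier is corrected for zero-point energy, for thermal enthalpy and, through minus the temperature times its change, for entropy. A correction of +11.7 kcal/mol leads from this step's barrier of 7.7 kcal/mol in electronic energy to 19.4 kcal/mol in free energy. +11.7 kcal/mol is the entropy term by itself: where two molecules moved and turned freely, one unit does so at the saddle point, and the rest has become vibration. The class is counted over 53 steps: their median correction is +11.0 kcal/mol, and four in five of them fall between +10.4 kcal/mol and +11.7 kcal/mol; the step told here lies at the upper end of that range. With 11.0 kcal/mol added, the electronic barrier met the barrier in free energy within 0.7 kcal/mol in at least four of five counted steps; the same serves for a further step of the class. Here: 7.7 kcal/mol plus 11.0 kcal/mol makes 18.7 kcal/mol, against 19.4 kcal/mol computed: 0.7 kcal/mol apart, inside the margin.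

How often such an estimate holds was counted on some computed cases of the class; for further cases it may hold less often.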